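`CCC(=O)[N:2]=[S@@:5](CC)[CH2:4][CH3:1]`

What sits on the reacting atoms? Nitrogen N2 bears an acyl group and is doubly bound to sulfur S5. S5 carries two ethyl groups. One of them is made up of C4, joined to S5, and C1, a methyl end that holds H1. The other ethyl group takes no part in the bonds that change. Drawn out, the step is `CCC(=O)[N:2]=[S@@:5](CC)[CH2:4][CH3:1]>>CCC(=O)[NH:2][S:5]CC.[CH2:4]=[CH2:1]`.

As drawn, from left to right, this step is a syn elimination of a sulfilimine over five centres, the nitrogen taking the beta hydrogen, giving an alkene and a sulfenamide.

Which bonds change? H1-N2 forms, H1-C1 breaks, C4-S5 breaks, N2-S5 drops to a single bond, and C1-C4 rises to a double bond.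

What might the structures lead one to expect for the climb? The forecaster reasoned that the acyl group on N2 should weaken the nitrogen as a base. It thought the same group would also stabilise the amide-like product. The forecaster argued that nitrogen would be a better internal base than the oxygen of a sulfoxide. It expected the barrier to lie under the sulfoxide case for that reason. The forecaster assumed that breaking a carbon-hydrogen and a carbon-sulfur bond would still cost energy.

And the balance of the whole step? The forecaster reasoned that the step should be mildly uphill in electronic energy. It thought a new nitrogen-hydrogen bond and a carbon-carbon pi bond would fall short of paying for the bonds lost and the ylide stabilisation.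

How high is the climb? For what follows, unless the sentence names something else, read every energy as electronic energy at ωB97M-V/def2-TZVP on geometries from B3LYP-D3(BJ)/def2-SVP in the gas phase and every barrier as measured from the reactant at its lowest located minimum. The calculation arrives at a barrier that comes to 35.8 kcal/mol above the reactant at its lowest located minimum, in electronic energy at ωB97M-V/def2-TZVP//B3LYP-D3(BJ)/def2-SVP in the gas phase. As for the height of the saddle point, the blind forecast of 28.0 kcal/mol for the barrier in electronic energy above the reactant at its lowest located minimum at ωB97M-V/def2-TZVP//B3LYP-D3(BJ)/def2-SVP in the gas phase turned out 7.8 kcal/mol too low.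

What do the other kinds of energy make of that climb? Zero-point energy is the vibrational energy that a molecule keeps even in its lowest state. With that term included, the step shows a barrier that comes to 31.8 kcal/mol above the reactant at its lowest located minimum, in electronic energy with zero-point energy at ωB97M-V/def2-TZVP//B3LYP-D3(BJ)/def2-SVP in the gas phase. Going from electronic energy to electronic energy with zero-point energy at B3LYP-D3(BJ)/def2-SVP in the gas phase lowers the barrier, counted from the reactant at its lowest located minimum, by 4.0 kcal/mol. Enthalpy gives a barrier that comes to 31.7 kcal/mol above the reactant at its lowest located minimum, in enthalpy at ωB97M-V/def2-TZVP//B3LYP-D3(BJ)/def2-SVP in the gas phase. The harmonic treatment of free energy yields a barrier that comes to 31.6 kcal/mol above the reactant at its lowest located minimum, in free energy (harmonic, 1 atm) at ωB97M-V/def2-TZVP//B3LYP-D3(BJ)/def2-SVP in the gas phase. The low modes after Grimme give a barrier that comes to 31.8 kcal/mol above the reactant at its lowest located minimum, in free energy (low modes after Grimme, 1 atm) at ωB97M-V/def2-TZVP//B3LYP-D3(BJ)/def2-SVP in the gas phase.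

Does the standard state matter? The harmonic treatment now shows a barrier that comes to 31.6 kcal/mol above the reactant at its lowest located minimum, in free energy (harmonic, 1 M) at ωB97M-V/def2-TZVP//B3LYP-D3(BJ)/def2-SVP in the gas phase. The treatment of low modes shows a barrier that comes to 31.8 kcal/mol above the reactant at its lowest located minimum, in free energy (low modes after Grimme, 1 M) at ωB97M-V/def2-TZVP//B3LYP-D3(BJ)/def2-SVP in the gas phase.

From where else can the count begin? The minimum at the reactant end of the path is a starting point of its own. Counted from there, the step has a barrier that comes to 33.9 kcal/mol above the minimum at the reactant end of the path, in electronic energy at ωB97M-V/def2-TZVP//B3LYP-D3(BJ)/def2-SVP in the gas phase.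

Where does the step lead? The smaller basis offers a -6.9 kcal/mol reaction energy between the minima at the two ends of the path, in electronic energy at B3LYP-D3(BJ)/def2-SVP in the gas phase. Next comes a -1.5 kcal/mol reaction energy between the minima at the two ends of the path, in electronic energy at ωB97M-V/def2-TZVP//B3LYP-D3(BJ)/def2-SVP in the gas phase. The separated products show a 3.7 kcal/mol reaction energy between the separate, relaxed molecules of the two sides, in electronic energy at ωB97M-V/def2-TZVP//B3LYP-D3(BJ)/def2-SVP in the gas phase. The blind forecast of 8.0 kcal/mol for the reaction energy in electronic energy between the separate, relaxed molecules of the two sides at ωB97M-V/def2-TZVP//B3LYP-D3(BJ)/def2-SVP in the gas phase turned out 4.3 kcal/mol too high.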